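`C/[CH:2]=[CH:9]/[CH-:6][N+:8](c1ccccc1Cl)=[CH2:4]`

Notes for later, structures before anything else. Counting from the methyl end, the reactant is an open chain with the atoms in the order C2, C9, C6, N8, C4. C2 carries the methyl group and one hydrogen, and it is double-bonded to C9. C9 and C6 carry one hydrogen each and are joined by a single bond. C6 bears the formal negative charge. Its neighbour N8 bears the formal positive charge, holds the aryl group (a phenyl ring with chlorine on the carbon next to the point of attachment) and is double-bonded to C4, a methylene end.

Here is the step as drawn: `C/[CH:2]=[CH:9]/[CH-:6][N+:8](c1ccccc1Cl)=[CH2:4]>>C[C@@H:2]1[CH2:4][N:8](c2ccccc2Cl)[CH:6]=[CH:9]1`

As drawn, from left to right, this step is a 1,5-electrocyclisation of a C-vinyl azomethine ylide.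

Going through the two sides atom by atom: C4-C2 forms, and it is the one new bond drawn. N8-C4 drops to a single bond. C9-C2 drops to a single bond. C6-C9 rises to a double bond. C6 and C9 stay bonded to the same heavy neighbours, and N8 keeps C6, C4 and the aryl carbon as its three partners. Both formal charges are gone on the right-hand side, where N8 is neutral. C2 has become a stereocentre carrying the methyl group. The product as drawn holds a five-membered ring with one nitrogen and one carbon-carbon double bond in it.

The drawing carries no energies, and two conventions come in here. Unless something else is named, an energy here is an electronic energy at B3LYP-D3(BJ)/def2-SVP in the gas phase and a barrier is counted from the minimum at the reactant end of the path. Bond orders are Wiberg bond orders in the IAO basis and charges are IAO charges.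

The atoms to watch are C4 and C2, the two ends of the chain: the point at 2% of the stretch of the path in which the bonds change has an electronic energy at B3LYP-D3(BJ)/def2-SVP in the gas phase of 5.4 kcal/mol above the minimum at the reactant end of the path, with 2.91 Å for C4-C2 (bond order 0.22).

Where does the transition state lie? The transition state comes at 44% of the stretch of the path in which the bonds change.

How far has the bond change come at that saddle point? Judged by how far the bond change has come at the transition state, 30% (under 40% early, over 60% late), the transition state is early; the per cent of the stretch says where it lies on the way, which is another measure.

And how high does the path reach there? The climb comes out as a barrier of 9.3 kcal/mol above the minimum at the reactant end of the path, in electronic energy at B3LYP-D3(BJ)/def2-SVP in the gas phase. Right beside it stands a barrier of 8.7 kcal/mol above the minimum at the reactant end of the path, in electronic energy at ωB97M-V/def2-TZVP//B3LYP-D3(BJ)/def2-SVP in the gas phase.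

Along the path the bonds change in one stage.

Where along the stretch does C4-C2 reach the middle of its change? C4-C2 is half changed at 57% of the stretch of the path in which the bonds change.

Back to C4-C2 once more: the point at 75% of the stretch of the path in which the bonds change has an electronic energy at B3LYP-D3(BJ)/def2-SVP in the gas phase of 0.9 kcal/mol below the minimum at the reactant end of the path, with 2.06 Å for C4-C2 (bond order 0.79).

From the point at 75% of that stretch the energy has 39.9 kcal/mol yet to fall to the minimum at the product end of the path. For the whole step the calculation finds a reaction energy that comes to -40.8 kcal/mol between the minima at the two ends of the path, in electronic energy at B3LYP-D3(BJ)/def2-SVP in the gas phase.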